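Faced with the reaction `c1c(C(N2C(N(/N=C/c3n4ccsc4n[c:3]3[Cl:2])CC2)=O)=O)cccc1.C[NH:9]C>>[c:3]1([NH+:9](C)C)c(/C=N/N2CCN(C2=O)C(c2ccccc2)=O)n2c(scc2)n1.[Cl-:2]`, the forecaster reasoned that the five-membered ring bearing C3 would be electron rich, with a bridgehead nitrogen and a sulfur donating into it. What happens here is an attack of a neutral amine at a chlorine-bearing heteroaryl carbon. The substrate bears Cl2 on C3, and the dimethylamine brings N9. In the product N9 carries a positive charge and is bonded to C3, beside a chloride ion, so C3-N9 forms and C3-Cl2 breaks.

The forecaster reasoned that the ring nitrogen beside C3 could take up some negative charge. The hydrazone on the neighbouring carbon was thought to be a moderate acceptor that should help delocalise the incoming electron density. Even so, the forecaster judged the activation of C3 to be modest. It judged the gas phase to be the larger penalty. Two neutral molecules would have to develop an ammonium centre and an anionic leaving group, with nothing to stabilise the separating charge. The hydrogen on N9 should lean toward the departing Cl2 and give real relief. The forecaster concluded that this relief would leave the step difficult. Bringing the two molecules together would add a further cost in free energy.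

For the geometry, the forecaster pictured a poorly stabilised addition adduct. Chloride would then have to leave substantially as the amine bonds. It reasoned that the need for charge to settle on chloride would give a product-like transition state. That picture should make C3-N9 fairly short and C3-Cl2 clearly stretched.

OrbMol v2 (a neural network potential) supplied the geometries and energies. Gas-phase free energy (1 atm, 298 K, low modes treated after Grimme) is meant, measured from the separated molecules. For this step the calculation finds a 36.8 kcal/mol barrier. The blind forecast of 44.0 kcal/mol for the barrier came out 7.2 kcal/mol too high. The barrier is that of one initial conformer.

The geometry of the saddle point comes next. GFN2-xTB provided both the charges and the Wiberg bond orders. Across the two reacting molecules, the dimethylamine has given up electron density at the transition state, and the substrate has taken up electron density at the transition state.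

The new bond to nitrogen enters with C3-N9 of length 1.46 Å in the path's last minimum. The optimised saddle point has C3-N9 with a bond order of 0.61 at the transition state and C3-N9 measuring 1.70 Å in the transition state. The guess of 1.65 Å for C3-N9 lay 0.05 Å too short.

The bond to chlorine enters with C3-Cl2 of length 1.71 Å at the start of the path. The same saddle point has C3-Cl2 with a bond order of 0.86 in the transition structure and C3-Cl2 measuring 1.84 Å in the transition state. The forecast of 2.25 Å for C3-Cl2 came out 0.41 Å too long. The potential imitates ωB97M-V in def2-TZVPD. To agree with DFT on similar steps, the energy of the saddle point was lowered by three tenths of a kcal/mol.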